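What changes, bond by bond, in each of the two reactions drawn next, and what does the calculation find for each of them? Drawn with labels, `C[C@H:5]1[O:4][C@H:3]1C#N>>C[C-:5]=[O+:4][CH2:3]C#N` is the first reaction and `N[c:2]1[cH:11][c:10](N)[nH][c:6]1N>>N[C:2]1=[CH:11][C@:10]2(N)N[C@:6]12N` is the second reaction.

The first reaction starts from one molecule, an epoxide: a three-membered ring of two carbon atoms and one oxygen atom. The ring carbon C5 carries a methyl group and the hydrogen H5. The ring carbon C3 carries a cyano group and a hydrogen of its own. O4 is the ring oxygen, bonded to C5 and to C3. Counted off the drawing, the reactant has five bonds to hydrogen: three in the methyl group and one on each ring carbon. Two bonds break and one forms, and a fourth changes its order. C5-C3 breaks, and the ring opens there. C5-H5 breaks and C3-H5 forms: the hydrogen H5 passes from the carbon with the methyl group to the carbon with the cyano group. C5-O4 rises to a double bond. O4 stays bonded to C3, and it now links the two carbons that were bonded directly in the ring. The product is an open chain that runs from the methyl group through C5, O4 and C3 to the cyano group. C3 has become a methylene carbon with two hydrogens, and C5 has no hydrogen left. The drawing puts a formal negative charge on C5 and a formal positive charge on O4. What is new at the end is a carbon-oxygen double bond, a pair of formal charges and a chain in the place of the ring. Each barrier is counted from the minimum at the reactant end of the path; all stand at ωB97M-V/def2-TZVP on geometries from B3LYP-D3(BJ)/def2-SVP in the gas phase. Temperature 298.15 K; zero-point and thermal terms from a frequency calculation at B3LYP-D3(BJ)/def2-SVP. For the first reaction, in kcal/mol: 79.9 in electronic energy, 75.6 with zero-point energy, 75.7 as an enthalpy, 75.4 as a free energy (harmonic, 1 atm), 75.4 as a free energy (low modes after Grimme, 1 M).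

The second reaction also starts from one molecule, a pyrrole: a five-membered ring of four carbon atoms and one nitrogen atom, with a hydrogen on the nitrogen. Three of the ring carbons, C2, C6 and C10, each carry an amino group, and the fourth, C11, carries a hydrogen. Walking round the ring from the nitrogen, one meets C6, then C2, then C11, then C10, and C10 is bonded to the nitrogen again. C6 and C10 are the two carbons bonded to the ring nitrogen. Counted the same way as above, this molecule has eight bonds to hydrogen: six in the amino groups, one on the ring nitrogen and one on C11. C6-C10 forms across the ring, and it is the one new bond of the drawing. C6-C2 drops to a single bond, C10-C11 drops to a single bond, and C2-C11 rises to a double bond. No bond in the drawing breaks: every atom keeps the neighbours it had, and each hydrogen stays on its atom. The product has two rings that share one bond: a three-membered ring of two carbons and the nitrogen, and a four-membered ring of four carbons. The shared bond is C6-C10, and C2-C11 is the double bond of the carbon ring. C6 and C10 end with four single bonds each: to an amino group, to the ring nitrogen and to two ring carbons. Both sides of this drawing are free of formal charges. What is new at the end is a second ring, and the amino groups stand on the same carbons as at the start. The second reaction's barrier in kcal/mol: electronic energy 78.4; with zero-point energy 76.3; enthalpy 76.0; free energy (harmonic, 1 atm) 76.7; free energy (low modes after Grimme, 1 M) 76.8.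

Each of the two drawings has one structure on the left of its arrow. Moving the standard state from 1 atm to 1 M leaves both free-energy barriers as they are: in each reaction one species goes in and one saddle point comes out. The low modes' treatment after Grimme moves the first reaction's barrier by 0.0 and the second's by +0.1 kcal/mol in the last step, apart from the standard state.

Read next to each other, the drawings have this in common: a ring in the reactant, and atoms that all stay in one molecule. They part in much else. The first reaction opens its ring and ends with none; the second reaction keeps its ring atoms linked and ends with two rings. The ring of the first reaction holds oxygen, and that of the second reaction holds nitrogen. A methyl group and a cyano group sit on the epoxide, and three amino groups sit on the pyrrole. A pair of formal charges appears in the first product, and the second product has none. A hydrogen changes its carbon in the first reaction, and in the second reaction each hydrogen stays where it is drawn. One line through these contrasts runs along the bonds that change: one or more of the bonds that form or break in the first reaction end at a hydrogen atom, in the second reaction none does; both start from one molecule and end as one; the two are paired because their electronic barriers lie within 5.0 kcal/mol, their heavy atoms within three, they share no molecule and are not of one class. The first reaction's barrier is the higher by 1.5 kcal/mol in electronic energy and the lower by 1.4 kcal/mol in free energy (low modes after Grimme, 1 M): the two have changed places. Zero-point energy gives -2.2, the step to enthalpy +0.4, the step to free energy -1.0 and the last step -0.1 kcal/mol to the first reaction's barrier less the second's: in sum -2.9 kcal/mol, from +1.5 kcal/mol in electronic energy to -1.4 kcal/mol in free energy (low modes after Grimme, 1 M); a plus raises the first reaction's barrier against the second's. Of the four steps zero-point energy moves the gap most; in 74 of every 100 pairs of this kind (a hydrogen at the changing bonds in one reaction alone; both from one molecule to one) drawn as this one is, computed alike, in which one step leads at all, the same step leads. Adding zero-point energy moves the first reaction's barrier by -4.3 and the second reaction's by -2.1 kcal/mol: the first reaction's step is the lower by 2.2 kcal/mol.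

C5-H5 sits on the ring carbon that bears the methyl group and is bonded to O4. Above 2,500 cm-1 the first reaction has five modes in the reactant and four at the saddle point, the second eight and eight; in both the first count equals the number of bonds to hydrogen atoms; in the first reaction one bond to hydrogen breaks, C5-H5, and one such mode is missing at the saddle point; in the second reaction none breaks and none is missing. The bonds to hydrogen of the first reaction sit on the methyl group and the two ring carbons, those of the second reaction sit on the three amino groups, the ring nitrogen and one ring carbon, and everything else stands beside them: of the two zero-point steps the modes above 2,500 cm-1 give -4.6 in the first reaction and -0.3 kcal/mol in the second, 4.3 kcal/mol apart, the lower in the first reaction; all other modes together give +0.3 in the first and -1.8 kcal/mol in the second. For the epoxide and the pyrrole, with one hydrogen passing between two carbons in the first reaction and each hydrogen staying on its atom in the second, the zero-point step is the lower where a hydrogen is among the atoms whose bonds form or break, as in 79 of 100 pairs of this kind; here every pair of the kind is counted, whichever step leads, and only the two zero-point steps are compared. In the first reaction one stretch of a bond to hydrogen, a mode above 2,500 cm-1, is there in the reactant and not at the saddle point: that of the bond that breaks; its zero-point energy comes off the barrier; the modes above 2,500 cm-1 put 4.3 kcal/mol between the two zero-point steps, and all other modes together take back 2.1 kcal/mol of it.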